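Start with what the drawing settles, and leave the rest open. The acetyl member runs as drawn here: `CC(=O)[CH:9]=[N+:3]=[N-:8].CO[C:5]#[CH:1]>>CO[C:5]1=[CH:1][N:8]=[N:3][C@@H:9]1C(C)=O`. In it the acetyl group sits on C9, the methoxy group sits on C5, and C1 bears only hydrogen. The methyl member, `C[CH:9]=[N+:3]=[N-:8].CO[C:5]#[CH:1]>>CO[C:5]1=[CH:1][N:8]=[N:3][C@@H:9]1C`, differs in one place: a methyl group stands on C9 where the acetyl group stood. In both, C9-C5 and N8-C1 form, and a five-membered ring closes. The changed group sits directly on an atom that gains a bond.

What would that one change do? The forecaster reasoned that the methoxy group would make the alkyne electron-rich. It reasoned that a methyl group on C9 would leave two donors poorly paired. The forecaster expected the acetyl group to act as an acceptor at C9. It thought that the acetyl group would also stabilise the diazo reactant, and that the electronic matching should still prevail. The forecaster expected the acetyl member to have the lower barrier, and it guessed a size for the gap.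

Energies are given in electronic energy at ωB97M-V/def2-TZVP//B3LYP-D3(BJ)/def2-SVP in the gas phase and a barrier is counted from the separated molecules, unless something else is named. On the direction of the effect: the blind forecast that the acetyl member would have the lower barrier does not hold: the barrier in electronic energy above the separated molecules at ωB97M-V/def2-TZVP//B3LYP-D3(BJ)/def2-SVP in the gas phase for the methyl member, 12.1 kcal/mol, is lower than that for the acetyl member, 19.1 kcal/mol. The blind forecast of 3.0 kcal/mol for the gap by which the acetyl member would lie below the other, both barriers taken in electronic energy above the separated molecules at ωB97M-V/def2-TZVP//B3LYP-D3(BJ)/def2-SVP in the gas phase, came out 10.0 kcal/mol too large.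

In the calculation, stated from one member to the other, the barrier in electronic energy above the separated molecules at ωB97M-V/def2-TZVP//B3LYP-D3(BJ)/def2-SVP in the gas phase of the acetyl member lies 7.0 kcal/mol above that of the methyl member. What does the calculation give at the geometry's own level for this pair? The barrier in electronic energy above the separated molecules at B3LYP-D3(BJ)/def2-SVP in the gas phase for the methyl member, 9.3 kcal/mol, is lower than that for the acetyl member, 14.9 kcal/mol. And where does each step end? The reaction energy in electronic energy between the separate, relaxed molecules of the two sides at ωB97M-V/def2-TZVP//B3LYP-D3(BJ)/def2-SVP in the gas phase for the methyl member, -68.5 kcal/mol, is lower than that for the acetyl member, -56.2 kcal/mol.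

What has to be known now is how the bonds and atoms stand at each saddle point. Before any bond is judged, the terms need fixing: the charges are IAO charges and the bond orders are of Wiberg's kind, in the IAO basis, at B3LYP-D3(BJ)/def2-SVP. Where on the path do the two saddle points sit? The transition state is early in both members.

The changed group stands on C9, and C9-C5 is the new bond at that atom. How far has it come, and what charge sits on its partner C5? The two members are about the same in the share of its change in bond order that C9-C5 has made and the charge on C5, all at the transition state. The remaining new bond is N8-C1. How far has it come? The share of its change in bond order that N8-C1 has made at the transition state of the methyl member, 18%, is smaller than that at the transition state of the acetyl member, 24%.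

The atom that carries the changed group comes next, and the charge on C9 at the transition state of the acetyl member, -0.19 e, is more negative than that at the transition state of the methyl member, -0.13 e. What of the two atoms that meet in N8-C1? The charge on C1 at the transition state of the methyl member, -0.37 e, is more negative than that at the transition state of the acetyl member, -0.34 e, and the charge on N8 at the transition state of the methyl member, -0.09 e, is more negative than that at the transition state of the acetyl member, -0.03 e. Does the charge on N8 at the transition state go along with the barrier here?

In this pair the lower barrier in electronic energy above the separated molecules at ωB97M-V/def2-TZVP//B3LYP-D3(BJ)/def2-SVP in the gas phase goes with the more negative charge on N8 at the transition state.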